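Notes to self on the formyl shift in `C=C(O)[CH:2]([CH:7]=O)[CH:5]=[C:8]=C`, which ends as `C=C(O)/[CH:2]=[CH:5]/[C:8](=C)[CH:7]=O`.

Start with what the drawing shows. C2 is a saturated carbon with three carbon neighbours: the formyl carbon C7, the carbon of the enol unit that bears the hydroxyl group, and C5. C5 is the inner end of an allene, C8 is the allene's middle carbon, and an unlabelled methylene end closes the chain. In the product C7 sits on C8. The formyl group has therefore moved across the C2, C5, C8 chain. C8-C7 forms and C7-C2 breaks. C2-C5 rises to a double bond and C8-C5 drops to a single bond. The reacting atoms C2, C5, C8 and C7 make a ring of four atoms at the transition state.

What would one say from the structures alone? The forecaster reasoned that a shift of a carbon group over three atoms through one transition state has an unfavourable orbital topology, so the barrier should be high. It thought that the enol group on C2 would weaken the bond to the formyl carbon and that the middle allene carbon would take up the migrating group readily, so the barrier should come out somewhat reduced from that of a bare acyl shift. On sequence, the forecaster argued that the formyl carbon would have to lift off C2 before it could reach C8. The forecaster judged that the product would be much more stable than the reactant, so the transition state should not be late, while it thought that poor overlap would keep it from being early; its guess was central. It pictured a single continuous motion and expected no intermediate on the way.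

Now along the path. Conventions once: what follows is electronic energy at B3LYP-D3(BJ)/def2-SVP in the gas phase wherever nothing else is named, with each barrier counted from the minimum at the reactant end of the path; and by bond order is meant the Wiberg bond order in the IAO basis, by charge the IAO charge.

The place to look on the way up is the formyl carbon between its two partners: at 25% of the stretch of the path in which the bonds change the electronic energy at B3LYP-D3(BJ)/def2-SVP in the gas phase is 43.6 kcal/mol above the minimum at the reactant end of the path, with C8-C7 at 2.19 Å (bond order 0.19), C7-C2 at 1.91 Å (0.60).

Next question: where is the top, and how high is it? The transition state comes at 36% of the stretch of the path in which the bonds change. The climb to that point comes out as a 51.2 kcal/mol barrier in electronic energy above the minimum at the reactant end of the path at B3LYP-D3(BJ)/def2-SVP in the gas phase. A single-point refinement on the same geometry yields a 55.0 kcal/mol barrier in electronic energy above the minimum at the reactant end of the path at ωB97M-V/def2-TZVP//B3LYP-D3(BJ)/def2-SVP in the gas phase. On the height, the blind forecast of 36.0 kcal/mol for the barrier in electronic energy above the minimum at the reactant end of the path at B3LYP-D3(BJ)/def2-SVP in the gas phase was 15.2 kcal/mol too low. As for the position of the top, the blind forecast that the transition state would be central holds: judged by how far the bond changes have come, the transition state is central.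

Which of the two bonds to C7 has moved further at the top? At the transition state, C7-C2 is further along than C8-C7. For the halfway marks, C7-C2 reaches half of its change at 32% of the stretch of the path in which the bonds change, and C8-C7 reaches half of its change at 44% of that stretch. Regarding sequence over the whole path: the blind forecast that C7-C2 would change before C8-C7 along the path has the numbers leaning in its favour: they put C7-C2 ahead, though not by enough on every measure for a firm call.

The forecast that the path would run in one stage holds: the path has a single stage.

Last, check where C7 stands once the bond changes are done: at 100% of the stretch of the path in which the bonds change the electronic energy at B3LYP-D3(BJ)/def2-SVP in the gas phase is 5.7 kcal/mol above the minimum at the reactant end of the path, with C8-C7 at 1.52 Å (bond order 0.95), C7-C2 at 2.72 Å (0.03).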